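The bonds to make in `O=[N+]([O-])c1ccc([C:6]#[N+:8][CH2-:4])cc1.FC(F)(F)[C:3]#[CH:9]>>O=[N+]([O-])c1ccc([C:6]2=[N:8][CH2:4][CH:9]=[C:3]2C(F)(F)F)cc1` are C6-C3 and C4-C9. The step drawn here, read from left to right, is a 1,3-dipolar cycloaddition of a nitrile ylide to an alkyne.

The nitrile ylide `[CH2-:4][N+:8]#[C:6]c1ccc([N+](=O)[O-])cc1` is a chain of three atoms, C6, N8 and C4, on a benzene ring. C6 is the carbon attached to that ring, and a nitro group sits on the ring para to C6. C6 and N8 share a triple bond, with the formal plus charge on N8. C4 is a methylene end joined to N8 by a single bond, and it carries the formal minus charge. The alkyne `[CH:9]#[C:3]C(F)(F)F` has its triple bond between C3 and C9. C3 carries a trifluoromethyl group; C9, the terminal carbon, carries one hydrogen. The drawing fixes which ends pair up: C6, the carbon with the aryl group, goes to C3, the carbon with the trifluoromethyl group, and the methylene end C4 goes to C9, the carbon with the hydrogen. C6-N8 drops to a double bond, and C3-C9 drops to a double bond. The formal charges on N8 and C4 are gone in the product `O=[N+]([O-])c1ccc([C:6]2=[N:8][CH2:4][CH:9]=[C:3]2C(F)(F)F)cc1`, which has a new ring of five atoms. In that ring C6 bears the nitrophenyl group, C3 the trifluoromethyl group and C9 its hydrogen, and the methylene carbon C4 now links N8 to C9.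

Both barriers are electronic energies in the gas phase, counted from the complex of the two partners, on geometries from B3LYP-D3(BJ)/def2-SVP. At M06-2X/def2-TZVP this step's barrier is 5.0 kcal/mol, at ωB97M-V/def2-TZVP 4.3 kcal/mol: a move by -0.7 kcal/mol. Eight of ten of the 42 steps of its class computed alike show a move between -0.5 kcal/mol and +0.3 kcal/mol, with a median of -0.2 kcal/mol: this step lies under the lower end of that span. In the median the class hardly moves, by -0.2 kcal/mol: what matters is the allowance; take the barrier at M06-2X/def2-TZVP of a next step computed alike and add the median of its class; the barrier at ωB97M-V/def2-TZVP should lie within 0.5 kcal/mol of that: of the steps counted, eight of ten or more bear that out. With nothing added this step's barrier at M06-2X/def2-TZVP lies 0.7 kcal/mol from the one at ωB97M-V/def2-TZVP; the class's median brings it to 4.8 kcal/mol, which is 0.5 kcal/mol off: within the allowance; that allowance is the span's longer side from the median: a step can lie beyond the end nearer the median and within the allowance. This step is itself among the 42 steps counted.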